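Look at the two structures with me, and begin where the forecaster began. The forecaster thought at once of a shift of the isopropyl carbon from nitrogen to the neighbouring oxygen inside one molecule. Here is the step as drawn: `C[N+:4]([O-:7])([C:5](=O)O)[CH:2](C)C>>C[N:4]([O:7][CH:2](C)C)[C:5](=O)O`.

What can you read off the drawing yourself? In the reactant `C[CH:2](C)[N+:4](C)([O-:7])[C:5](=O)O` the nitrogen N4 bears a formal positive charge and four partners: a methyl group, the carboxyl carbon C5, the isopropyl carbon C2 and the oxide oxygen O7, which bears the formal negative charge. In the product `C[CH:2](C)[O:7][N:4](C)[C:5](=O)O` no formal charges are drawn, and C2 sits on O7. So C2-N4 breaks and C2-O7 forms, and the three reacting atoms make a ring of three at the saddle point.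

How did the reasoning go from there? The forecaster pictured C2 lying between N4 and O7, with both partial bonds stretched. It reasoned that the short nitrogen-oxygen bond would keep both contacts to C2 away from their normal lengths, and it expected the two to be equally long. From that equality the forecaster concluded that the transition state would be central. On the barrier, the forecaster argued that the two methyl groups on C2 should stabilise positive charge building up there. It thought that the carboxyl group on N4 should weaken the bond to C2, and that this would bring the barrier down. The forecaster judged that a shift of this kind would be costly all the same.

Now the calculation, geometry first. The saddle point shows C2-N4 at 2.01 Å and C2-O7 at 2.12 Å at the transition state. How far has each bond changed there? A word on terms: by bond order is meant the Wiberg bond order in the IAO basis, by charge the IAO charge, at B3LYP-D3(BJ)/def2-SVP on the data set's geometries. The calculation gives a C2-N4 bond order of 0.38 at the transition state and a C2-O7 bond order of 0.24. As shares of the whole change: C2-N4 has made 56% of its change in bond order, and C2-O7 has made 20% of its change in bond order. C2-N4 is further along than C2-O7 at the transition state. For the pair, the two forming and breaking bonds have made 38% of their change in bond order on average at the transition state. And the charges on the three ring atoms? The calculation gives a charge of 0.17 e on C2, a charge of 0.02 e on N4 and a charge of -0.62 e on O7. The bond from N4 to the carboxyl carbon is drawn single on both sides, and the calculation gives an N4-C5 bond order of 1.07.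

Next you need energies, and a convention for them: energies are given in electronic energy at B3LYP-D3/TZVP in the gas phase, unless something else is named, and a barrier is counted from the reactant as the data set optimised it on its own. The RGD1 data set reports no path followed from this saddle point at a DFT level; it assigned the saddle point to this reaction with a trained classifier; the energies, at B3LYP-D3/TZVP, are the set's own, and the bond orders and charges are ours, at B3LYP-D3(BJ)/def2-SVP on the set's geometries. The data set lists this step in the opposite direction: the side told here as the reactant is the one that it lists as the product, and the barrier told here is counted from the data set's own energies of the saddle point and of that side. How high is the climb? The calculation gives a barrier of 45.4 kcal/mol in electronic energy at B3LYP-D3/TZVP in the gas phase (above the reactant as the data set optimised it on its own). For the two sides set against each other it gives a reaction energy of -28.5 kcal/mol in electronic energy at B3LYP-D3/TZVP in the gas phase (between the molecules of the two sides, each as the data set optimised it on its own). For the way back there is a reverse barrier in electronic energy at B3LYP-D3/TZVP in the gas phase (above the product as the data set optimised it on its own) that comes to 73.8 kcal/mol.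

Now go through the items one by one with me. On the breaking bond: the blind forecast of 2.05 Å for C2-N4 at the transition state is 0.04 Å longer than the calculated value and counts as a hit. On the forming bond: the forecast of 2.05 Å for C2-O7 is 0.07 Å shorter than the calculated value and counts as a hit. On the position of the saddle point: the blind forecast that the transition state would be central does not hold: the transition state is early. On the barrier: the blind forecast of 32.0 kcal/mol for the barrier in electronic energy at B3LYP-D3/TZVP in the gas phase (above the reactant as the data set optimised it on its own) lies 13.4 kcal/mol under the calculated value.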